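Which bonds change in this step, and how high is its barrier?

Look at the groups on the ring as drawn: `COC(=O)[C:5]1=[C:8](COC(C)=O)[N:2](C)[C:4](=[O:3])[C:9]1=[O:6]>>COC(=O)[C:5](/[C:8](COC(C)=O)=[N:2]/C)=[C:9]=[O:6].[C-:4]#[O+:3]`. The step drawn here, read from left to right, is a loss of carbon monoxide from a pyrrole-2,3-dione to an imidoylketene.

The reactant has a five-membered ring of N2, C4, C9, C5 and C8. N2 carries a methyl group and is bonded to C4 and C8. C4 is a ring carbonyl carbon with O3 on it, and it stands between N2 and C9. C9 is the other ring carbonyl carbon, with O6 on it, and it is bonded to C4 and C5, which makes the two carbonyl carbons neighbours in the ring. C5 carries the methyl ester group. C8 carries an acetoxymethyl group, a methylene linked through oxygen to an acetyl group. C5 and C8 are joined by the one carbon-carbon double bond of the ring.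

Two bonds break, N2-C4 and C4-C9, and both are bonds of C4. C4 leaves the ring with O3 on it as carbon monoxide. C4-O3, a double bond in the reactant, is drawn as a triple bond in that product, with a formal negative charge on C4 and a formal positive charge on O3. The five-membered ring is gone, and an open chain runs from N2 to O6. N2-C8 rises to a double bond, an imine whose nitrogen keeps its methyl group and whose carbon keeps the acetoxymethyl group. C5-C8 drops to a single bond. C9-C5 rises to a double bond, and C9, with O6 on it, is now the central carbon of a ketene. C5 keeps its ester group.

On geometries from B3LYP-D3(BJ)/def2-SVP throughout: electronic energies in the gas phase, with barriers from the reactant at its lowest located minimum. 41.5 kcal/mol at M06-2X/def2-TZVP, 41.4 kcal/mol at ωB97M-V/def2-TZVP: this step's barrier moves by -0.1 kcal/mol between the two. Over 176 steps of the class, computed alike, that change has a median of +0.1 kcal/mol; its middle eight tenths run from -0.3 kcal/mol to +0.5 kcal/mol: this step lies inside that span. Between M06-2X/def2-TZVP and ωB97M-V/def2-TZVP the class's median move is small, +0.1 kcal/mol: on a next step of this class computed alike it is the allowance that counts: 0.4 kcal/mol around the barrier at M06-2X/def2-TZVP with the median added, as in eight of ten or more of these steps. For this step the sum is 41.6 kcal/mol and the barrier at ωB97M-V/def2-TZVP 41.4 kcal/mol: 0.2 kcal/mol apart, within the allowance; without the median added the miss is 0.1 kcal/mol; this step is itself among the 176 steps counted.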